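The forecaster had the drawing, the list of bonds that change, the level and the medium, and nothing else: no energy, no length and no charge from the calculation. Reading it the way a chemist reads a scheme before planning a reaction, here is the drawing: `c1ccc([C:1]#[N+:9][S-:3])cc1.C[CH:6]=[CH2:8]>>C[C@H:6]1[S:3][N:9]=[C:1](c2ccccc2)[CH2:8]1`.

As drawn, from left to right, this step is a 1,3-dipolar cycloaddition of a nitrile sulfide to an alkene.

Partner A is `[S-:3][N+:9]#[C:1]c1ccccc1`, which bears C1, S3 and N9, and partner B is `[CH2:8]=[CH:6]C`, which bears C6 and C8.

Start with what the drawing itself tells you. Partner A is a chain of three atoms with a phenyl group on C1, a triple bond from C1 to N9, a formal plus charge on N9 and a formal minus charge on S3. In partner B, C8 is the methylene end of the double bond and C6 carries the methyl group. Two bonds form, C1-C8 and S3-C6, while C1-N9 drops to a double bond and C8-C6 drops to a single bond. The product is a five-membered ring in which a sulfur atom is bonded to a nitrogen atom.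

From this much the forecaster reasoned its way to a picture of the saddle point. It judged the sulfur-ended unit to be high in energy and ready to react with a simple alkene. The forecaster expected the new ring to release a great deal of energy. It concluded that the transition state should be early, with both forming bonds still long. The forecaster expected C1-C8 to be the shorter forming bond, with carbon one a small atom. It reasoned that S3-C6 should stay longer because of the larger radius of sulfur. It also guessed a figure for the barrier above the complex of the two partners.

Now to the calculation. The path runs in one stage. The optimised saddle point has C1-C8 at 2.25 Å at the transition state. The forecast of 2.25 Å for C1-C8 is exactly the calculated value and counts as a hit. The other new bond comes in with S3-C6 at 2.81 Å. The forecast of 2.55 Å for S3-C6 is 0.26 Å shorter than the calculated value. For comparison, the finished ring has C1-C8 at 1.52 Å at the product end of the path and S3-C6 at 1.86 Å.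

Lengths alone leave open how much bonding is there at that point, so the next question is how far the bonds have come. Bond orders are Wiberg bond orders in the IAO basis and charges are IAO charges, at B3LYP-D3(BJ)/def2-SVP. The new bonds stand at C1-C8 with a bond order of 0.28 at the transition state and S3-C6 with a bond order of 0.23. The bonds already present in the partners show C1-N9 with a bond order of 2.12 and C8-C6 with a bond order of 1.66. C1-C8 has made 29% of its change in bond order, and S3-C6 has made 24% of its change in bond order. The two forming bonds have made 26% of their change in bond order on average, and the calculation assigns a synchronicity of 0.91 at the transition state. The blind forecast that the transition state would be early holds: the saddle point is early.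

The sulfur end starts with -0.10 e on S3 at the reactant end of the path and arrives at 0.01 e on S3 at the transition state. Now the orbitals of the two partners: the gap from the HOMO of partner B to the LUMO of partner A at B3LYP-D3(BJ)/def2-SVP, 5.1 eV, is smaller than the gap from the HOMO of partner A to the LUMO of partner B at B3LYP-D3(BJ)/def2-SVP, 6.2 eV.

That leaves the energy of the step. The setting, unless another is named: electronic energy, PBE0-D3(BJ)/def2-TZVP//B3LYP-D3(BJ)/def2-SVP, the gas phase, with a barrier measured from the complex of the two partners. Next comes the cost of bending the two partners into the shape of the saddle point, set against the pull between them. The 14.4 kcal/mol of electronic energy to distort partner A, the 4.7 kcal/mol of electronic energy to distort partner B and the electronic interaction energy of -14.1 kcal/mol between them add up to the barrier of 5.0 kcal/mol in electronic energy above the separated molecules at B3LYP-D3(BJ)/def2-SVP in the gas phase. The step as a whole comes with a -47.7 kcal/mol reaction energy in electronic energy between the minima at the two ends of the path at PBE0-D3(BJ)/def2-TZVP//B3LYP-D3(BJ)/def2-SVP in the gas phase. The climb from the complex comes out as an 11.2 kcal/mol barrier in electronic energy above the complex of the two partners at PBE0-D3(BJ)/def2-TZVP//B3LYP-D3(BJ)/def2-SVP in the gas phase. The blind forecast of 10.0 kcal/mol for the barrier in electronic energy above the complex of the two partners at PBE0-D3(BJ)/def2-TZVP//B3LYP-D3(BJ)/def2-SVP in the gas phase lies 1.2 kcal/mol under the calculated value and counts as a hit.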